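What separates the E-alkene path from the Z-alkene path when this six-membered ring gives off carbon dioxide?

Let us begin with the drawing, before any calculation. The reactant is `O=[C:2]1[CH2:9][CH:4]=[C:1](F)[C@@H:5](c2ccccc2)[O:7]1`. Walk round its ring and you meet C2, C9, C4, C1, C5 and O7, and O7 closes the ring back to C2. C2 carries the carbonyl oxygen. C9 is a methylene carbon. C4 and C1 share the ring's double bond, and C1 carries the fluorine. C5 is the neighbour of C1 on the other side; it carries the phenyl group and one hydrogen, and it is bonded to O7.

Now ask what must change for carbon dioxide to leave. The whole change is `O=[C:2]1[CH2:9][CH:4]=[C:1](F)[C@@H:5](c2ccccc2)[O:7]1>>O=[C:2]=[O:7].F/[C:1]([CH:4]=[CH2:9])=[CH:5]/c1ccccc1`. Two bonds break: C9-C2 and C5-O7. O7-C2 rises to a double bond, which completes the carbon dioxide. In the remaining chain, C9-C4 and C1-C5 rise to double bonds, and C4-C1 drops to a single bond. Both paths share this list of bonds, so the list alone will not tell them apart. They go by the name of the alkene that each one ends in: the E-alkene path gives `[CH2:9]=[CH:4]/[C:1](F)=[CH:5]\c1ccccc1` and the Z-alkene path gives `[CH2:9]=[CH:4]/[C:1](F)=[CH:5]/c1ccccc1`. The difference lies in the arrangement about the new double bond between C1 and C5.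

What could one expect from the structures alone? The forecaster reasoned that the paths would differ only in how the phenyl group on C5 is disposed as the ring opens. It reasoned that a pseudoequatorial phenyl group would lead to the Z-alkene with fluorine as its only cis neighbour. It thought that this phenyl group could conjugate freely. It reasoned that a pseudoaxial phenyl group would lead to the E-alkene and would press on the growing vinyl group at C4. It thought that such a phenyl group could not lie flat to conjugate with the forming C1-C5 double bond. The forecaster expected that the Z-alkene path would have the lower barrier. The forecaster reasoned that the gap would come from the equatorial-versus-axial choice for the aryl group plus the contact with the vinyl group.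

Unless something else is named, an energy here is an electronic energy at ωB97M-V/def2-TZVP on geometries from B3LYP-D3(BJ)/def2-SVP in the gas phase, and a barrier is counted from the reactant at its lowest located minimum. The blind forecast that the Z-alkene path would have the lower barrier holds: the barrier in electronic energy above the reactant at its lowest located minimum at ωB97M-V/def2-TZVP//B3LYP-D3(BJ)/def2-SVP in the gas phase on the Z-alkene path, 41.0 kcal/mol, is lower than that on the E-alkene path, 47.8 kcal/mol. The blind forecast of 2.5 kcal/mol for the gap by which the Z-alkene path would lie below the other, both barriers taken in electronic energy above the reactant at its lowest located minimum at ωB97M-V/def2-TZVP//B3LYP-D3(BJ)/def2-SVP in the gas phase, came out 4.3 kcal/mol too small.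

Now let us follow each path to its saddle point. The optimised E-alkene structure has C9-C2 at 1.75 Å and C5-O7 at 2.25 Å at the E-alkene transition state. The bond orders are of Wiberg's kind, in the IAO basis, at B3LYP-D3(BJ)/def2-SVP. On that measure, the two breaking bonds have made 54% of their change in bond order on average at the E-alkene transition state. Turn next to the other path. The optimised Z-alkene structure has C9-C2 at 1.69 Å and C5-O7 at 2.21 Å at the Z-alkene transition state, and the two breaking bonds have made 49% of their change in bond order on average.

Set the two saddle points side by side in energy. In the calculation, the barrier in electronic energy above the reactant at its lowest located minimum at ωB97M-V/def2-TZVP//B3LYP-D3(BJ)/def2-SVP in the gas phase of the Z-alkene path lies 6.8 kcal/mol below that of the E-alkene path. The Z-alkene path is favoured over the E-alkene path, of the paths computed.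

What can we say of the two breaking bonds inside each structure? Here, C5-O7 is further along than C9-C2 at the E-alkene transition state, and C5-O7 is further along than C9-C2 at the Z-alkene transition state. How evenly do the two bonds change? The synchronicity at the E-alkene transition state, 0.63, is larger than that at the Z-alkene transition state, 0.55. Where do the saddle points stand along their paths? The transition state is central in both paths.

And how do the two end points compare? The reaction energy in electronic energy between the separate, relaxed molecules of the two sides at ωB97M-V/def2-TZVP//B3LYP-D3(BJ)/def2-SVP in the gas phase on the Z-alkene path, -2.9 kcal/mol, is lower than that on the E-alkene path, -1.0 kcal/mol.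

What do the barriers look like at the level used for the geometries? The barrier in electronic energy above the reactant at its lowest located minimum at B3LYP-D3(BJ)/def2-SVP in the gas phase on the E-alkene path, 40.0 kcal/mol, is higher than that on the Z-alkene path, 33.3 kcal/mol.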